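Look at the reacting atoms as drawn in `COc1ccccc1S[C:6]([O:9][CH2:4][CH:7]=[CH2:2])=[S:3]>>COc1ccccc1S[C:6](=[O:9])[S:3][CH2:2][CH:7]=[CH2:4]`. C6 carries three heteroatoms: S3 by a double bond, O9 by a single bond, and a further sulfur atom. That sulfur leads to a benzene ring, and the ring carbon next to the point of attachment bears a methoxy group. O9 holds the allyl group, with C4 as its methylene end, C7 as its middle carbon and C2 as its terminal alkene carbon.

Which bonds have to change? S3-C2 forms and O9-C4 breaks. C6-O9 rises to a double bond, and S3-C6 drops to a single bond. In the allyl part, C4-C7 rises to a double bond and C7-C2 drops to a single bond. The step drawn here, read from left to right, is a concerted [3,3] rearrangement of an O-allylic thiono compound to the S-allylic thiolo compound. At the transition state the reacting atoms form a ring of six atoms, in a chair.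

What would you predict from these structures alone? The forecaster reasoned that the thione sulfur is a large, soft, polarizable nucleophile. The forecaster argued that the carbon-oxygen double bond forming in the transition state should help O9 to leave. On that reading, the climb should be easy to reach with gentle heating. For the overall change, the forecaster judged that a carbon-oxygen double bond is much stronger than a carbon-sulfur double bond. That gain was expected to outweigh the loss of the carbon-oxygen single bond relative to the new carbon-sulfur single bond. The product should therefore lie clearly below the reactant.

So how high is the climb? Unless something else is named, an energy here is an electronic energy at ωB97M-V/def2-TZVP on geometries from B3LYP-D3(BJ)/def2-SVP in the gas phase, and a barrier is counted from the reactant at its lowest located minimum. The calculation places the saddle point at a barrier of 29.1 kcal/mol in electronic energy above the reactant at its lowest located minimum at ωB97M-V/def2-TZVP//B3LYP-D3(BJ)/def2-SVP in the gas phase. The blind forecast of 27.0 kcal/mol for the barrier in electronic energy above the reactant at its lowest located minimum at ωB97M-V/def2-TZVP//B3LYP-D3(BJ)/def2-SVP in the gas phase came out 2.1 kcal/mol too low.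

Now keep the geometries and change the level: what do you get? The barrier in electronic energy above the reactant at its lowest located minimum in the gas phase, always with the saddle point and the minima on both sides as optimised at B3LYP-D3(BJ)/def2-SVP, comes to 24.5 kcal/mol at B3LYP-D3(BJ)/def2-SVP, 22.7 kcal/mol at B3LYP-D3(BJ)/6-31G(d), 30.4 kcal/mol at M06-2X/def2-TZVP, 27.9 kcal/mol at ωB97X-D/6-311+G(d,p) and 29.1 kcal/mol at ωB97M-V/def2-TZVP. Next, take each change against the level of the geometries. Going from B3LYP-D3(BJ)/def2-SVP to B3LYP-D3(BJ)/6-31G(d)//B3LYP-D3(BJ)/def2-SVP, in electronic energy in the gas phase, lowers the barrier, counted from the reactant at its lowest located minimum, by 1.8 kcal/mol. In the second case, going from B3LYP-D3(BJ)/def2-SVP to M06-2X/def2-TZVP//B3LYP-D3(BJ)/def2-SVP, in electronic energy in the gas phase, raises the barrier, counted from the reactant at its lowest located minimum, by 5.9 kcal/mol. In the third, going from B3LYP-D3(BJ)/def2-SVP to ωB97X-D/6-311+G(d,p)//B3LYP-D3(BJ)/def2-SVP, in electronic energy in the gas phase, raises the barrier, counted from the reactant at its lowest located minimum, by 3.4 kcal/mol.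

Finally, put a medium around the molecule: how far does the barrier move? Going from the gas phase to a conductor-like polarizable continuum model of acetonitrile at B3LYP-D3(BJ)/def2-SVP, in electronic energy, lowers the barrier, counted from the reactant at its lowest located minimum, by 2.3 kcal/mol. With the other model of that medium, going from the gas phase to the SMD (solvation model based on density) continuum model of acetonitrile at B3LYP-D3(BJ)/def2-SVP, in electronic energy, lowers the barrier, counted from the reactant at its lowest located minimum, by 1.9 kcal/mol. Turning to the second medium, going from the gas phase to a conductor-like polarizable continuum model of toluene at B3LYP-D3(BJ)/def2-SVP, in electronic energy, lowers the barrier, counted from the reactant at its lowest located minimum, by 1.2 kcal/mol. With its other model, going from the gas phase to the SMD (solvation model based on density) continuum model of toluene at B3LYP-D3(BJ)/def2-SVP, in electronic energy, moves the barrier, counted from the reactant at its lowest located minimum, by 0.9 kcal/mol, which counts as about the same.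

Where does the step lead? The path closes with a reaction energy of -13.5 kcal/mol in electronic energy between the minima at the two ends of the path at ωB97M-V/def2-TZVP//B3LYP-D3(BJ)/def2-SVP in the gas phase. The step shows a reaction energy of -13.3 kcal/mol in electronic energy between the minima at the two ends of the path at B3LYP-D3(BJ)/def2-SVP in the gas phase. The step also has a reaction energy of -14.4 kcal/mol in electronic energy between the separate, relaxed molecules of the two sides at ωB97M-V/def2-TZVP//B3LYP-D3(BJ)/def2-SVP in the gas phase. The blind forecast of -13.0 kcal/mol for the reaction energy in electronic energy between the separate, relaxed molecules of the two sides at ωB97M-V/def2-TZVP//B3LYP-D3(BJ)/def2-SVP in the gas phase came out 1.4 kcal/mol too high, which counts as a hit.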